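Look first at what sits around the reacting atoms in `CC[c:10]1cc[c:9]([O:6][CH2:7][CH:1]=[CH2:4])[cH:8][cH:5]1`. O6 is bonded to the ring carbon C9 and to the methylene C7 of an allyl group, which runs on through C1 to the terminal methylene C4. Next to C9 in the ring stands C8, which carries a hydrogen. The ethyl group sits on C10, across the ring from C9. What has to happen to reach `CC[C:10]1=[CH:5][C@@H:8]([CH2:4][CH:1]=[CH2:7])[C:9](=[O:6])C=C1`? C8-C4 forms and O6-C7 breaks. C9-O6 rises to a double bond, and so does C7-C1, while C1-C4 drops to a single bond. At the saddle point six of the labelled atoms make up a ring, and its shape is a boat.

How high would you put this from the structures alone? The forecaster reasoned that the chair arrangement is normally the easier one, and it reasoned that the boat should cost extra through eclipsing between the allyl fragment and the ring. The remote ethyl group was expected to matter only marginally. For the reaction energy, the forecaster argued that the new carbonyl and the new carbon-carbon bond would fail to pay for the broken sextet, so the dienone should lie above the ether.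

Now you need a convention: unless something else is named, an energy here is an electronic energy at ωB97M-V/def2-TZVP on geometries from B3LYP-D3(BJ)/def2-SVP in the gas phase, and a barrier is counted from the reactant at its lowest located minimum. For the climb to the boat saddle point the calculation finds a barrier of 45.0 kcal/mol in electronic energy above the reactant at its lowest located minimum at ωB97M-V/def2-TZVP//B3LYP-D3(BJ)/def2-SVP in the gas phase. On that height, the blind forecast of 38.0 kcal/mol for the barrier in electronic energy above the reactant at its lowest located minimum at ωB97M-V/def2-TZVP//B3LYP-D3(BJ)/def2-SVP in the gas phase came out 7.0 kcal/mol too low. The blind forecast of 12.0 kcal/mol for the reaction energy in electronic energy between the separate, relaxed molecules of the two sides at ωB97M-V/def2-TZVP//B3LYP-D3(BJ)/def2-SVP in the gas phase came out 3.6 kcal/mol too high.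

Which other numbers can the same saddle point carry? Walk through the kinds of energy one at a time. With the vibrational ground level counted in, going from electronic energy to electronic energy with zero-point energy at B3LYP-D3(BJ)/def2-SVP in the gas phase lowers the barrier, counted from the reactant at its lowest located minimum, by 1.8 kcal/mol. One kind further on, going from electronic energy to enthalpy at B3LYP-D3(BJ)/def2-SVP in the gas phase lowers the barrier, counted from the reactant at its lowest located minimum, by 2.0 kcal/mol. With harmonic entropy included, going from electronic energy to free energy (harmonic, 1 atm) at B3LYP-D3(BJ)/def2-SVP in the gas phase moves the barrier, counted from the reactant at its lowest located minimum, by 0.6 kcal/mol, which counts as about the same. What is the treatment after Grimme? Each vibration's entropy is placed between that of a harmonic oscillator and that of a free rotor, closer to the rotor the softer the vibration is, while zero-point energy and enthalpy stay harmonic. With that treatment, going from electronic energy to free energy (low modes after Grimme, 1 atm) at B3LYP-D3(BJ)/def2-SVP in the gas phase lowers the barrier, counted from the reactant at its lowest located minimum, by 1.2 kcal/mol. Change the standard state as well, and the optimised structures yield a barrier of 43.8 kcal/mol in free energy (low modes after Grimme, 1 M) above the reactant at its lowest located minimum at ωB97M-V/def2-TZVP//B3LYP-D3(BJ)/def2-SVP in the gas phase.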